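Student: How high is the barrier of this step, and how far does that number depend on the level of theory?

Tutor: Let us start from the drawing, `O=C1CC[N+:2](=[CH2:8])[N-:3]1.FC(F)(F)[N:6]=[CH2:7]>>O=C1CC[N:2]2[CH2:8][CH2:7][N:6](C(F)(F)F)[N:3]12`. On the left, the ring holds five atoms. N3 carries the formal negative charge and stands next to the carbonyl carbon of that ring, while N2 carries the formal positive charge and holds the methylene carbon C8 by a double bond. On the right, N6 bears the trifluoromethyl group and is double-bonded to the methylene carbon C7. Now read across to the product: C8-C7 forms, N3-N6 forms, C8-N2 drops to a single bond, C7-N6 drops to a single bond, and N2, C8, C7, N6 and N3 make up a second five-membered ring.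

As drawn, from left to right, this step is a 1,3-dipolar cycloaddition of an azomethine imine to an imine. This way round is computed here as a rival to the other one; whether partners of these two kinds take it in an experiment is not said here.

The saddle point treated here is the exo one. It and the minima on both sides were optimised at B3LYP-D3(BJ)/def2-SVP, and every other level you will meet is a single point on those geometries. That leaves three questions. How high is the barrier at the geometry's own level? What do the other levels give for the same saddle point? How far does each of them stand from the first number?

What follows is electronic energy at B3LYP-D3(BJ)/def2-SVP in the gas phase wherever nothing else is named, with each barrier counted from the separated molecules. The step meets a 4.9 kcal/mol barrier in electronic energy above the separated molecules at B3LYP-D3(BJ)/def2-SVP in the gas phase.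

Now the single points, one functional at a time. The first of them gives an 11.9 kcal/mol barrier in electronic energy above the separated molecules at B3LYP/def2-SVP//B3LYP-D3(BJ)/def2-SVP in the gas phase. Next in line comes a 4.4 kcal/mol barrier in electronic energy above the separated molecules at B3LYP-D3(BJ)/6-31G(d)//B3LYP-D3(BJ)/def2-SVP in the gas phase. The third single point shows a 10.5 kcal/mol barrier in electronic energy above the separated molecules at B3LYP-D3(BJ)/def2-TZVP//B3LYP-D3(BJ)/def2-SVP in the gas phase. With the change of functional, the calculation arrives at a 2.9 kcal/mol barrier in electronic energy above the separated molecules at PBE0-D3(BJ)/def2-SVP//B3LYP-D3(BJ)/def2-SVP in the gas phase. The remaining level has a 7.6 kcal/mol barrier in electronic energy above the separated molecules at PBE0-D3(BJ)/def2-TZVP//B3LYP-D3(BJ)/def2-SVP in the gas phase.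

What about the two ends of the path? The geometry's own level has a reaction energy in electronic energy between the separate, relaxed molecules of the two sides at B3LYP-D3(BJ)/def2-SVP in the gas phase that comes to -19.0 kcal/mol. In the same order as before, the first single point brings a reaction energy in electronic energy between the separate, relaxed molecules of the two sides at B3LYP/def2-SVP//B3LYP-D3(BJ)/def2-SVP in the gas phase that comes to -12.0 kcal/mol. Then comes a reaction energy in electronic energy between the separate, relaxed molecules of the two sides at B3LYP-D3(BJ)/6-31G(d)//B3LYP-D3(BJ)/def2-SVP in the gas phase that comes to -17.8 kcal/mol. The third entry is a reaction energy in electronic energy between the separate, relaxed molecules of the two sides at B3LYP-D3(BJ)/def2-TZVP//B3LYP-D3(BJ)/def2-SVP in the gas phase that comes to -10.1 kcal/mol. After it stands a reaction energy in electronic energy between the separate, relaxed molecules of the two sides at PBE0-D3(BJ)/def2-SVP//B3LYP-D3(BJ)/def2-SVP in the gas phase that comes to -28.3 kcal/mol. The series closes with a reaction energy in electronic energy between the separate, relaxed molecules of the two sides at PBE0-D3(BJ)/def2-TZVP//B3LYP-D3(BJ)/def2-SVP in the gas phase that comes to -20.8 kcal/mol.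

Back to the barrier, and to the third question: how far does each level stand from the first number? Take the dispersion term first: at B3LYP-D3(BJ)/def2-SVP, in electronic energy, the D3(BJ) dispersion term lowers the barrier, counted from the separated molecules, by 7.0 kcal/mol. Then the basis sets, one at a time: in electronic energy in the gas phase, the change from B3LYP-D3(BJ)/def2-SVP to B3LYP-D3(BJ)/6-31G(d)//B3LYP-D3(BJ)/def2-SVP moves the barrier, counted from the separated molecules, by 0.5 kcal/mol, which counts as about the same. For the next one, in electronic energy in the gas phase, the change from B3LYP-D3(BJ)/def2-SVP to B3LYP-D3(BJ)/def2-TZVP//B3LYP-D3(BJ)/def2-SVP raises the barrier, counted from the separated molecules, by 5.6 kcal/mol. Two shifts remain. In electronic energy in the gas phase, the change from B3LYP-D3(BJ)/def2-SVP to PBE0-D3(BJ)/def2-SVP//B3LYP-D3(BJ)/def2-SVP lowers the barrier, counted from the separated molecules, by 2.0 kcal/mol. Finally, in electronic energy in the gas phase, the change from B3LYP-D3(BJ)/def2-SVP to PBE0-D3(BJ)/def2-TZVP//B3LYP-D3(BJ)/def2-SVP raises the barrier, counted from the separated molecules, by 2.7 kcal/mol.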